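`[Au+:3]<-1(<-[C:5](#[C:2]1c1ccc(nc1[NH2:1])-c1c(-c2c(C)cccc2)sc(CCC)n1)C)<-[P:4](C)(C)C>>[Au:3]([C:2]1c2c([NH2+:1][C:5]=1C)nc(-c1c(-c3ccccc3C)sc(CCC)n1)cc2)<-[P:4](C)(C)C`

An arrow marks a ligand atom that lends electrons to the metal, and neighbouring carbons with arrows are held side-on as one unit. Both geometries and energies were computed with a neural network potential, OrbMol v2. I start at the far end, with the propyl group on the thiazole ring. That group sits on the carbon between sulfur and nitrogen. I step round the ring. The carbon beside sulfur carries a benzene ring, and that benzene ring has a methyl group next to its point of attachment. The carbon beside the thiazole nitrogen is bonded to a pyridine ring, at the carbon next to the pyridine nitrogen. I cross the pyridine ring. On the far side of its nitrogen, a ring carbon carries the amino group, N1. The neighbouring ring carbon carries C2. C2 is triply bonded to C5, and C5 carries a methyl group. Now I reach the metal, Au3, which sits on C2 and C5 together. The ligands of Au3 at the start include trimethylphosphine. The whole carries one positive charge overall, and no counterion was included. In the drawing, the positive sign sits on Au3 at the start and on N1 at the end. In the drawing C5-N1 forms while Au3-C5 breaks. What happens here is the closure of a five-membered ring by a neighbouring heteroatom on a gold-bound alkyne. The new ring holds N1, C5, C2 and the pyridine carbons between them.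

Some things stay open for me. How far apart are N1 and C5 at the transition state? How much has Au3 let go of C5 by then? What happens to Au3 on C2, and to the angle there? Does C2-C5 stretch? What does the phosphorus atom do?

C5-N1 is 2.31 Å at the saddle point and 1.51 Å after the step. Au3-C5 stands at 2.73 Å at the saddle point, against 2.27 Å before the step and 3.06 Å after the step. Au3-C2 is 2.11 Å at the saddle point, against 2.32 Å before the step and 2.07 Å after the step. The angle Au3-C2-C5 is 72° before the step, 106° in the transition state and 127° after the step. C2-C5 passes from 1.23 Å through 1.26 Å in the transition state to 1.34 Å. Before the step Au3-P4 is 2.29 Å, at the saddle point 2.30 Å, after the step 2.31 Å. At the saddle point the angle P4-Au3-C2 is 177°, after the step 180°.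

Now I turn to the energies. OrbMol v2 imitates ωB97M-V/def2-TZVPD, and a small network taught at this level on similar steps corrected the electronic energies. The electronic energies hold no zero-point energy. Numbers mean gas-phase electronic energy, measured from the starting form. I find a 16.2 kcal/mol barrier for this step. The barrier belongs to one starting conformer. The end lies 7.9 kcal/mol below the start.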